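The bonds to make and to break stand in `C[C:7](C(=[OH+])/[CH:3]=[CH:4]/F)=[CH2:2]>>C[C+:7]1C(O)=[CH:3][C@H:4](F)[CH2:2]1`: C2-C4 forms, C2-C7 drops to a single bond, and C3-C4 drops to a single bond. As drawn, from left to right, this step is a Nazarov cyclisation.

The reactant is an open-chain cation. At its centre stands a protonated carbonyl group: the oxygen carries a hydrogen and the formal positive charge, and the carbonyl carbon has a carbon neighbour on each side. One neighbour is C7, which bears a methyl group and is doubly bonded to C2, a terminal methylene carbon. The other neighbour is C3, which bears one hydrogen and is doubly bonded to C4. C4 bears one hydrogen and one fluorine atom, and the fluorine is drawn trans to the carbonyl carbon across C3-C4. C2 and C4 are the two ends of a backbone of five carbons. Beyond its hydrogens, that backbone carries only the methyl group on C7, the fluorine on C4 and the oxygen at its centre.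

The new C2-C4 bond closes a five-membered carbon ring made up of C2, C7, the carbon bearing the oxygen, C3 and C4. That oxygen is now a neutral hydroxyl group, and its ring carbon has a double bond to C3. The formal positive charge stands on C7, which still bears its methyl group. C4 is now a stereocentre bearing fluorine and hydrogen, and C2 is a ring methylene.

Electronic energies in the gas phase, barriers from the reactant at its lowest located minimum; both levels on geometries from B3LYP-D3(BJ)/def2-SVP. 17.1 kcal/mol at M06-2X/def2-TZVP, 16.3 kcal/mol at ωB97M-V/def2-TZVP: this step's barrier moves by -0.8 kcal/mol between the two. The 133 steps of its class computed alike show -0.7 kcal/mol in the median for that change, eight of ten between -1.4 kcal/mol and -0.2 kcal/mol: this step lies inside that span. The barrier at M06-2X/def2-TZVP with the class's median added came within 0.7 kcal/mol of the barrier at ωB97M-V/def2-TZVP in eight of ten or more of these steps: allow for as much on a next step of the class. This step's own sum, 16.4 kcal/mol, misses its barrier at ωB97M-V/def2-TZVP by 0.1 kcal/mol: within the allowance; with nothing added the two barriers lie 0.8 kcal/mol apart; this step is one of the 133 steps counted.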